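`Clc1ccccc1[C:4]#[N+:8][O-:1].C[C:3]#[CH:7]`

Five atoms form the ring in which the bonds change at the transition state: C4, N8 and O1 come from one partner, C3 and C7 from the other. The step as drawn is `Clc1ccccc1[C:4]#[N+:8][O-:1].C[C:3]#[CH:7]>>C[c:3]1[o:1][n:8][c:4](-c2ccccc2Cl)[cH:7]1`. The step drawn here, read from left to right, is a 1,3-dipolar cycloaddition of a nitrile oxide to an alkyne.

In `Clc1ccccc1[C:4]#[N+:8][O-:1]` the carbon C4 carries the chlorophenyl group and is joined to N8, which in turn is joined to O1; N8 bears a formal positive charge and O1 a formal negative charge. In `C[C:3]#[CH:7]` C3 carries the methyl group, C7 carries the hydrogen, and a triple bond joins the two carbons. In `C[c:3]1[o:1][n:8][c:4](-c2ccccc2Cl)[cH:7]1` all five atoms stand in one ring, with the methyl group on C3 and the chlorophenyl group on C4, while C7 keeps its hydrogen. Two bonds form: C4-C7 joins the carbon of the first partner to the hydrogen-bearing carbon of the second, and O1-C3 joins the oxygen to the methyl-bearing carbon. Three things stay open in the drawing: how high the barrier is, where the transition state lies, and in what sequence the two new bonds change.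

Energies are given in electronic energy at B3LYP-D3(BJ)/def2-SVP in the gas phase and a barrier is counted from the complex of the two partners, unless something else is named. Charges are IAO charges and bond orders are Wiberg bond orders in the IAO basis.

How high is the barrier to joining the two partners in this ring? The calculation gives a barrier of 16.7 kcal/mol in electronic energy above the complex of the two partners at B3LYP-D3(BJ)/def2-SVP in the gas phase. Beside it stands a barrier of 19.1 kcal/mol in electronic energy above the complex of the two partners at ωB97M-V/def2-TZVP//B3LYP-D3(BJ)/def2-SVP in the gas phase. The path has a single stage.

Where on that path does the transition state lie? The transition state comes at 23% of the stretch of the path in which the bonds change. How far has the pair of forming bonds come there? The two forming bonds have made 19% of their change in bond order at the transition state, on average: by that measure (under 40% early, over 60% late) it is early; where it lies on the way, in per cent of the stretch, is another measure.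

Do C4-C7 and O1-C3 change together or one after the other? Along the path O1-C3 lags behind C4-C7. C4-C7 has made half of its change by 42% of the stretch of the path in which the bonds change, and O1-C3 has made half of its change by 58% of that stretch.

What do C4-C7 and O1-C3 look like at a point beyond the transition state? In the computed path, once 51% of the stretch of the path in which the bonds change lies behind, the electronic energy at B3LYP-D3(BJ)/def2-SVP in the gas phase has come to 0.6 kcal/mol above the complex of the two partners; C4-C7 measures 1.81 Å (bond order 0.77), O1-C3 measures 2.12 Å (0.50). And what do the same two bonds look like close to the end of the stretch? There, once 97% of that stretch lies behind, the energy has come to -62.8 kcal/mol; C4-C7 measures 1.48 Å (bond order 1.17), O1-C3 measures 1.48 Å (1.03).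

From the point at 97% of that stretch the energy has 9.4 kcal/mol yet to fall to the minimum at the product end of the path. The computed step has a reaction energy that comes to -72.2 kcal/mol in electronic energy between the minima at the two ends of the path at B3LYP-D3(BJ)/def2-SVP in the gas phase.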